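`C[C:3]#[N+:6][C-:5](c1c(F)c(F)c(F)c(F)c1F)[CH:1]=[C:7](C)[CH3:10]>>C/[CH:3]=[N:6]/[C:5](c1c(F)c(F)c(F)c(F)c1F)=[CH:1]\[C:7](C)=[CH2:10]`

`C[C:3]#[N+:6][C-:5](c1ccco1)[CH:1]=[C:7](C)[CH3:10]>>C/[CH:3]=[N:6]/[C:5](c1ccco1)=[CH:1]\[C:7](C)=[CH2:10]`

Taken from left to right as drawn, each of the two reactions is a [1,6] shift of hydrogen from a methyl group, cis to the dipole on the far carbon of the vinyl group, to the nitrile carbon of a C-vinyl nitrile ylide, giving a 2-azatriene.

The pentafluorophenyl member and the 2-furyl member share one left-hand framework: a methyl group on C3, a triple bond from C3 to N6, a single bond from N6 to C5, and on C5 a vinyl unit running from C1 to C7. The far carbon C7 carries two methyl groups; one of them contains C10, and H10 is one of its hydrogens. N6 bears the formal positive charge and C5 the formal negative one. On the right-hand side of each reaction stands a neutral open chain in which C3 carries the former H10 beside its methyl group and C7 ends in a methylene group.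

The bond changes are common to both members. H10-C3 forms and H10-C10 breaks. C10-C7 rises to a double bond. C1-C5 rises to a double bond, and C7-C1 drops to a single bond. The triple bond between the nitrile carbon and the nitrogen appears as a double bond on the right-hand side, and the formal charges are gone.

The one group that is changed is the pentafluorophenyl ring in the pentafluorophenyl member and the 2-furyl ring in the 2-furyl member. On each side it sits on C5, an atom at one end of C1-C5, which stands two bonds from C3 and three bonds from C10.

Reactants and products keep the structures optimised at B3LYP-D3(BJ)/def2-SVP, at whichever level their energy is computed; one definition serves both members: right-hand side less left-hand side, taken between the reactant and the product, each at its lowest located minimum; the reaction energies compared are electronic ones, for the gas phase; which member has the lower, that is the more negative, reaction energy is said only for differences above 1.0 kcal/mol.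

At M06-2X/def2-TZVP the reaction energy of the pentafluorophenyl member is -22.3 kcal/mol and that of the 2-furyl member -23.9 kcal/mol; the 2-furyl member's reaction energy is the lower of the two, by 1.6 kcal/mol.

The pentafluorophenyl member's reaction energy at ωB97M-V/def2-TZVP amounts to -24.5 kcal/mol, the 2-furyl member's to -25.2 kcal/mol; with a difference of 0.7 kcal/mol no lower member is named.

On paper, the 2-furyl member's reaction forwards and the pentafluorophenyl member's backwards add up to an exchange, whose energy is the 2-furyl member's reaction energy less the pentafluorophenyl member's.

The shifts from M06-2X/def2-TZVP to ωB97M-V/def2-TZVP are -2.2 kcal/mol (the pentafluorophenyl member) and -1.3 kcal/mol (the 2-furyl member): the difference goes from -1.6 kcal/mol to -0.7 kcal/mol, a change of 0.9 kcal/mol.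

For 123 counted pairs from 113 reactions of the class, signs aside, the median is 1.0 kcal/mol for a reaction energy's shift and 0.4 kcal/mol for a difference's change, and 0.6 kcal/mol bounds the change in eight pairs out of ten; a lower member is named at M06-2X/def2-TZVP in 85 pairs; at ωB97M-V/def2-TZVP that member stays lower in 70, gives way in none, and the call is too close in 15; this pair is one of the pairs counted for the class.

For a pair of the class that was not counted, take the difference as it stands at M06-2X/def2-TZVP and use that value at ωB97M-V/def2-TZVP: eight pairs out of ten stay within 0.6 kcal/mol; the lower member stays the lower in 70 of 85 pairs that can be ranked; single reaction energies are shifted at least twice as much, 1.0 kcal/mol against 0.4 kcal/mol in the median; what is measured is the change of level, not the error of either level.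

Carried over unchanged, this pair's difference would be off by 0.9 kcal/mol, outside the 0.6 kcal/mol allowed; the 2-furyl member lies lower at M06-2X/def2-TZVP, while at ωB97M-V/def2-TZVP no lower member can be named.

How often such an estimate holds was counted on some computed cases of the class; for further cases it may hold less often.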